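Start with what sits on the reacting atoms, and read it from the reaction as drawn: `N#CC[C:8]1([Br:6])[N:9]=[N:5]1>>N#CC[C:8][Br:6].[N:9]#[N:5]`. The step drawn here, read from left to right, is a loss of dinitrogen from a diazirine to a carbene. What do you find on the reacting atoms? The reactant is a three-membered ring of C8, N9 and N5, with a double bond between the two nitrogens. C8 is the only ring carbon, and it carries two groups: the bromine atom Br6 and a methylene that bears the cyano group. N9 and N5 carry no substituent. Which bonds change? C8-N9 and C8-N5 break, so the ring is gone and both nitrogens leave C8. And what is new? N9 and N5 now stand alone as dinitrogen, joined by a triple bond, and C8 is a carbene carbon bearing only Br6 and the methylene.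

Both barriers are electronic energies in the gas phase, counted from the reactant at its lowest located minimum, on geometries from B3LYP-D3(BJ)/def2-SVP. The barrier of this step: 36.0 kcal/mol at M06-2X/def2-TZVP; 34.0 kcal/mol at ωB97M-V/def2-TZVP; the move, -2.0 kcal/mol. Computed alike, 106 steps of its class show a median move of -2.1 kcal/mol; between -2.4 kcal/mol and -1.8 kcal/mol fall eight of ten moves: this step lies inside that span. For a next step computed alike, put the ωB97M-V/def2-TZVP barrier at the M06-2X/def2-TZVP barrier plus the class's median, allowance 0.3 kcal/mol: the sum lay that near in eight of ten or more of the steps counted. Left as it stands, this step's 36.0 kcal/mol at M06-2X/def2-TZVP lies 2.0 kcal/mol from its barrier at ωB97M-V/def2-TZVP; after the median is added the sum, 33.9 kcal/mol, stands 0.1 kcal/mol away, within the allowance. This step belongs to the 106 steps counted.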